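On seeing `c1(OC)c(O)cc(cc1)/[CH:3]=[CH:6]/C(N[C@@H]1c2c(cccc2)CC1)=O.[cH:8]1[cH:2][cH:4][cH:9]o1>>Oc1c(ccc([C@H:3]2[C@H:6](C(N[C@H]3CCc4c3cccc4)=O)[C@H:9]3O[C@@H:8]2[CH:2]=[CH:4]3)c1)OC`, the forecaster reasoned that the furan would make a poor diene because reaction would cost it the stabilisation of its ring. The reaction is a Diels-Alder reaction.

Which atoms are involved? C3 bears the aryl ring and C6 bears the amide carbonyl. C8 and C9 flank the oxygen of the furan, and in the product that oxygen bridges them. C3-C8 and C6-C9 form. C3-C6 turns into a single bond. C2-C4 turns into a double bond.

How high should the barrier be? The forecaster was given the structures, the bonds that change, the method and the questions, and no number. The forecaster judged the alkene an unremarkable partner. The forecaster reasoned that an amide would be a weaker acceptor than an ester or ketone because its nitrogen lone pair would feed the carbonyl. It reasoned that the ring with the methoxy and hydroxy groups would donate into the double bond and make it less electrophilic. The forecaster expected a loss of conjugation between that ring and the alkene. The forecaster concluded that all of this would raise the barrier. Attraction between the two partners was thought by the forecaster to offset part of it, as an expected effect on a barrier counted from separated molecules.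

Which forming bond should be the shorter? The forecaster reasoned that electron flow from the furan into the acceptor would favour earlier bonding at C3 because that would leave developing enolate character on C6. The forecaster expected the donor aryl group to oppose that polarisation. The forecaster concluded that C3-C8 would be slightly shorter than C6-C9 in the transition state.

Now to the energies. Both energies and geometries come from OrbMol v2, a neural network potential. The potential imitates ωB97M-V/def2-TZVPD. A small network trained on related steps at the potential's target DFT level corrected geometries and energies alike. The measure is gas-phase electronic energy, from the separated molecules.

The furan and the substrate face a 20.7 kcal/mol barrier. The blind guess of 22.0 kcal/mol for the barrier lay 1.3 kcal/mol too high. The path began from a single initial conformer.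

What of the two sides of the step? The step comes with an energy change of -10.0 kcal/mol between the separate, relaxed molecules of the two sides.

What do the new bonds look like in the product? The optimised structure has C3-C8 at 1.56 Å at the product end and a C6-C9 distance of 1.57 Å at the path's end.

How far have the bonds changed at the saddle point? Charges and Wiberg bond orders stem from GFN2-xTB. The two forming bonds show a bond order of 0.40 for C3-C8 in the transition state and a bond order of 0.36 for C6-C9. The alkene bond of the substrate has a bond order of 1.38 for C3-C6. Around the carbon frame of the furan, the computation yields a bond order of 1.29 for C8-C2, a bond order of 1.56 for C2-C4 and a bond order of 1.30 for C4-C9.

What remains are the distances at the transition state. The computed structure has a C3-C8 separation of 2.05 Å in the transition structure. The forecast of 2.15 Å for C3-C8 came out 0.10 Å too long.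

The other forming bond comes out with C6-C9 at 2.14 Å at the transition state. The guess of 2.26 Å for C6-C9 turned out 0.12 Å too long. The carbonyl group on the alkene lies under the diene (endo), and the other approach is not told here.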